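The forecaster's first thought on seeing the structures was that this step would be hard going. The step as drawn is `C=[CH:5][CH2:7][C:4](N)(O)[O:9]C>>N[C:4](O)=[CH2:7].C=[CH:5][O:9]C`. Read it from left to right. C4 carries an amino group, a hydroxyl group, the methoxy oxygen O9 and the methylene carbon C7. C7 in turn is joined to C5, the inner carbon of a vinyl group. On the right stand two separate molecules. One keeps the amino and hydroxyl groups on C4 and has C4 doubly bonded to C7. The other has O9 on C5, with the vinyl group intact and the methyl group still on O9. The methoxy oxygen thus moves from C4 to C5, and the carbon chain is cut between C7 and C5. In the same step C5-O9 forms, C7-C5 and C4-O9 break, and C4-C7 rises to a double bond. The reacting atoms O9, C4, C7 and C5 make up a ring of four atoms at the transition state.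

The forecaster reasoned that orbitals could not overlap well in so small a ring. It expected the amino and hydroxyl groups on C4 to soften this somewhat. The forecaster reasoned that these two groups would stabilise the positive charge developing as O9 departs. It also reasoned that the new double bond would benefit from conjugation with the nitrogen and the oxygen. The forecaster judged that cutting an alkyl carbon-carbon bond in one concerted move would stay costly. It concluded that this cost would outweigh the softening. The forecaster assumed that the forming and breaking partners would all change substantially. It also assumed that products and reactant would be of comparable stability. From this it concluded that the transition state would be central. The forecaster expected the breaking C7-C5 bond to be stretched a touch beyond the forming C5-O9 distance.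

Now the calculation, and the climb comes to the fore. What follows is electronic energy at ωB97M-V/def2-TZVP on geometries from B3LYP-D3(BJ)/def2-SVP in the gas phase wherever nothing else is named, with each barrier counted from the minimum at the reactant end of the path. In the computed profile, the barrier in electronic energy above the minimum at the reactant end of the path in the gas phase, always with the saddle point and the minima on both sides as optimised at B3LYP-D3(BJ)/def2-SVP, comes to 71.5 kcal/mol at B3LYP-D3(BJ)/def2-SVP, 78.9 kcal/mol at M06-2X/def2-TZVP and 77.0 kcal/mol at ωB97M-V/def2-TZVP. The blind forecast of 58.0 kcal/mol for the barrier in electronic energy above the minimum at the reactant end of the path at ωB97M-V/def2-TZVP//B3LYP-D3(BJ)/def2-SVP in the gas phase lies 19.0 kcal/mol under the calculated value. The whole step comes with a 20.1 kcal/mol reaction energy in electronic energy between the minima at the two ends of the path at ωB97M-V/def2-TZVP//B3LYP-D3(BJ)/def2-SVP in the gas phase. At this level the step is more uphill than the forecaster's assumption of comparable stability implied.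

How do the bonds look at the top of that climb? The new bond settles in the end at C5-O9 at 1.35 Å at the product end of the path. The optimised structure on the way there has C5-O9 at 1.68 Å at the transition state. The forecast of 2.05 Å for C5-O9 is 0.37 Å longer than the calculated value. The carbon-carbon bond that has to go starts out as C7-C5 at 1.50 Å at the reactant end of the path. The same optimised structure has C7-C5 at 1.59 Å at the transition state. The forecast of 2.12 Å for C7-C5 is 0.53 Å longer than the calculated value. The guess that C7-C5 would be longer than C5-O9 at the transition state does not hold. The other bond that has to go runs from C4-O9 at 1.41 Å at the reactant end of the path to C4-O9 at 2.30 Å at the transition state.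

Lengths tell one part of the story, and electron counts tell another. Bond orders are Wiberg bond orders in the IAO basis and charges are IAO charges, at B3LYP-D3(BJ)/def2-SVP. The structure carries a C5-O9 bond order of 0.56 at the transition state, a C7-C5 bond order of 0.87 and a C4-O9 bond order of 0.13. Between C4 and C7 it has a C4-C7 bond order of 1.06. The two atoms being joined also change their charges. For O9 the calculation has -0.41 e on O9 at the reactant end of the path and then -0.55 e on O9 at the transition state. For C5 it has -0.12 e on C5 at the reactant end of the path and then 0.05 e on C5 at the transition state.

How far has each bond come? C4-O9 has covered 86% of the way to its product bond order. C5-O9 has covered 53% of the way to its product bond order, and C7-C5 has covered 16% of the way to its product bond order. Along the path C5-O9 lags behind C4-O9, and along the path C7-C5 lags behind C5-O9. The path runs in one stage. On average the three forming and breaking bonds stand at 51% of their change in bond order at the transition state. As for the overall look of the step, the blind forecast that the transition state would be central holds: this is a central transition state.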